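I start with the bonds. Drawn as `C[C:3]1=[CH:9][C:1](=O)[C@@H:6]1Cc1ccccc1>>C/[C:3]([CH:9]=[C:1]=O)=[CH:6]\Cc1ccccc1`, the step has one bond to break, C1-C6, and none to make. I read the rest off the drawing. The reactant holds a ring of four atoms. C1 carries the carbonyl oxygen, C6 carries the benzyl group and C3 carries the methyl group. C3 and C9 share the ring double bond.

The drawing changes other bonds as well. C9-C3 drops to a single bond. C1-C9 rises to a double bond. C3-C6 rises to a double bond. On the right, C1 stands between C9 and the oxygen, with a double bond to each. C6 keeps its benzyl group. C3 keeps its methyl group, and C9 keeps its single hydrogen.

As drawn, from left to right, this step is an electrocyclic ring opening of a cyclobutenone to a vinylketene.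

Now I want the path. The path runs in one stage. Energies and bond orders come in from here. Read every energy as electronic energy at B3LYP-D3(BJ)/def2-SVP in the gas phase unless the sentence names something else, and every barrier as measured from the minimum at the reactant end of the path. Charges are IAO charges and bond orders are Wiberg bond orders in the IAO basis.

I take the bond that breaks as my guide, C1-C6. I stop on the climb. How long is C1-C6 there, and what is its bond order? The point at 25% of the stretch of the path in which the bonds change has an electronic energy at B3LYP-D3(BJ)/def2-SVP in the gas phase of 16.6 kcal/mol above the minimum at the reactant end of the path, with 1.81 Å for C1-C6 (bond order 0.76).

I stay with that bond. At what point of the path is C1-C6 half changed? C1-C6 is half changed at 52% of the stretch of the path in which the bonds change.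

Now the saddle point. Where does the transition state lie? The transition state comes at 56% of that stretch. How far has the bond change come there? Judged by how far the bond change has come at the transition state, 57% (under 40% early, over 60% late), the transition state is central; the per cent of the stretch says where it lies on the way, which is another measure. And how high does it stand? The calculation gives a 25.4 kcal/mol barrier above the minimum at the reactant end of the path, in electronic energy at B3LYP-D3(BJ)/def2-SVP in the gas phase. Beside that barrier stands a 28.2 kcal/mol barrier above the minimum at the reactant end of the path, in electronic energy at ωB97M-V/def2-TZVP//B3LYP-D3(BJ)/def2-SVP in the gas phase.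

I cross the saddle point and look at C1-C6 once again. What is left of that bond on the way down? The point at 97% of the stretch of the path in which the bonds change has an electronic energy at B3LYP-D3(BJ)/def2-SVP in the gas phase of 15.3 kcal/mol above the minimum at the reactant end of the path, with 2.49 Å for C1-C6 (bond order 0.10). From the point at 97% of that stretch the energy has 12.2 kcal/mol yet to fall to the minimum at the product end of the path. The step carries a reaction energy of 3.1 kcal/mol between the minima at the two ends of the path, in electronic energy at B3LYP-D3(BJ)/def2-SVP in the gas phase.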